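In `C[Si](C)(C)Oc1cc[n:3]cc1` the reacting nitrogen N3 is flanked by two ring carbons, each bearing one hydrogen, and carries no substituent of its own; in `[CH2:5]1[O:2][O:4]1` the methylene carbon C5 is bonded to both O2 and O4, and these two oxygens are also bonded to each other. The step as drawn is `C[Si](C)(C)Oc1cc[n:3]cc1.[CH2:5]1[O:2][O:4]1>>C[Si](C)(C)Oc1cc[n+:3]([O-:2])cc1.[CH2:5]=[O:4]`. The step drawn here, read from left to right, is an oxidation of a pyridine at nitrogen to its N-oxide by a dioxirane. The first reactant is a six-membered ring with one nitrogen. On the ring carbon opposite N3 stands an oxygen that links the ring to a silicon atom carrying three methyl groups. The second reactant is a three-membered ring of one carbon and two oxygens, with two hydrogens on C5. On the product side, the new N3-O2 bond forms, and the drawing gives N3 a formal positive charge and O2 a formal negative charge. The O2-O4 bond breaks, and the O2-C5 bond breaks as well. O2 passes from the three-membered ring to N3, where it bears no further atom. The second product is formaldehyde, with O4 as its oxygen, and in it the O4-C5 bond rises to a double bond. Reaction energies are differences between the separate, relaxed molecules of the two sides; all energies are electronic energies in the gas phase; the two levels differ in how the energy is computed, not in the structures: the geometries are those of B3LYP-D3(BJ)/def2-SVP. For this step the calculation gives a reaction energy of -31.0 kcal/mol at B3LYP/def2-SVP and of -31.7 kcal/mol at B3LYP-D3(BJ)/def2-SVP: a shift of -0.7 kcal/mol. In this class, with 36 steps counted, shifts run from -1.3 kcal/mol to -0.3 kcal/mol in eight cases of ten, with a median of -0.7 kcal/mol; this step, not one of those counted, lies inside that span. Given a further step of the class, the reaction energy at B3LYP-D3(BJ)/def2-SVP is estimated as the one at B3LYP/def2-SVP less 0.7 kcal/mol, allowing 0.6 kcal/mol, that span's farthest reach from its median; such a margin covers the move from one level to the other and says nothing of the error left at the second; a margin of more than half the median (0.6 kcal/mol on 0.7 kcal/mol) leaves the sign of the shift settled in eight cases of ten and its size open between -1.3 kcal/mol and -0.3 kcal/mol: what carries over is which way, not how far. Worked on this step, -31.0 kcal/mol less 0.7 kcal/mol makes -31.7 kcal/mol: the value at B3LYP-D3(BJ)/def2-SVP, to the tenth; taken over unchanged, the value at B3LYP/def2-SVP would lie 0.7 kcal/mol from the one at B3LYP-D3(BJ)/def2-SVP. With the geometries unchanged, a better level, ωB97M-V/def2-TZVP, gives this step a reaction energy of -24.7 kcal/mol.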